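Let us start from what is drawn. We have the furan `Br[c:7]1[cH:4][cH:5]o[cH:3]1`, a five-membered ring in which the oxygen sits between C3 and C5, and the bromine sits on C7, right next to C3. Its partner is the alkene `COC(=O)[C:9](F)=[CH2:6]`: C9 carries both the fluorine and the methyl ester group, while C6 is a plain methylene end. The product is `COC(=O)[C@:9]1(F)[C@H:3]2O[C@H:5]([CH:4]=[C:7]2Br)[CH2:6]1`. Reading across, C5-C6 forms and C3-C9 forms, so the carbon with fluorine and ester ends up beside the carbon that neighbours the bromine. Within the furan, C5-C4 drops to a single bond and C7-C3 drops to a single bond, while C4-C7 rises to a double bond; in the alkene, C6-C9 drops to a single bond. At the transition state the reacting atoms form a ring of six, in the endo arrangement.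

Now we ask: how high is the barrier? And which number do we mean when we say that word? We need a convention on the board, and ours is this: energies are given in electronic energy at ωB97M-V/def2-TZVP//B3LYP-D3(BJ)/def2-SVP in the gas phase, unless something else is named, and a barrier is counted from the separated molecules.

For the bare saddle point the calculation gives a 19.4 kcal/mol barrier in electronic energy above the separated molecules at ωB97M-V/def2-TZVP//B3LYP-D3(BJ)/def2-SVP in the gas phase. Next we put in the vibrations, and going from electronic energy to electronic energy with zero-point energy at B3LYP-D3(BJ)/def2-SVP in the gas phase moves the barrier, counted from the separated molecules, by 1.0 kcal/mol, which counts as about the same. Moving on to thermal terms, going from electronic energy to enthalpy at B3LYP-D3(BJ)/def2-SVP in the gas phase moves the barrier, counted from the separated molecules, by 0.5 kcal/mol, which counts as about the same.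

What does the free energy do? Here we find a 34.0 kcal/mol barrier in free energy (harmonic, 1 atm) above the separated molecules at ωB97M-V/def2-TZVP//B3LYP-D3(BJ)/def2-SVP in the gas phase. As a step of its own, going from electronic energy to free energy (harmonic, 1 atm) at B3LYP-D3(BJ)/def2-SVP in the gas phase raises the barrier, counted from the separated molecules, by 14.6 kcal/mol. What if the low modes are handled after Grimme? Then we write down a 34.6 kcal/mol barrier in free energy (low modes after Grimme, 1 atm) above the separated molecules at ωB97M-V/def2-TZVP//B3LYP-D3(BJ)/def2-SVP in the gas phase.

One choice remains, the standard state. The standard state of a free energy for dissolved species is a fixed reference concentration of one mole per litre for every species, in place of the reference pressure used for a gas. With the harmonic treatment the computed value is a 32.1 kcal/mol barrier in free energy (harmonic, 1 M) above the separated molecules at ωB97M-V/def2-TZVP//B3LYP-D3(BJ)/def2-SVP in the gas phase. With the Grimme treatment of the low modes we end at a 32.7 kcal/mol barrier in free energy (low modes after Grimme, 1 M) above the separated molecules at ωB97M-V/def2-TZVP//B3LYP-D3(BJ)/def2-SVP in the gas phase.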